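The path starts at its reactant end, where every bond still has its starting order, with the molecule `CO[C:8]1=[C:4](OC)[C@H:9](c2ccco2)[C:7]1=O`. The other end of the path is `CO[C:8](/[C:4](OC)=[CH:9]/c1ccco1)=[C:7]=O`. As drawn, from left to right, this step is an electrocyclic ring opening of a cyclobutenone to a vinylketene.

What is the skeleton of the reactant? It holds a four-membered ring of carbon atoms with a ketone in it. Read round the ring, the atoms run C7, C8, C4, C9 and back to C7. C7 is the carbonyl carbon. C8 and C4 are the two ends of the ring's double bond. C9 is the saturated ring carbon, drawn with a defined configuration, and it stands between C4 and C7.

Which connection goes? C7-C9 breaks. That is the ring bond between the carbonyl carbon and the saturated carbon. The ring opens there, and the same four carbons make an open chain that runs C7, C8, C4, C9. This step joins no pair of atoms that was unbonded in the reactant.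

What becomes of the bonds that stay? C7-C8 rises to a double bond, so C7 ends as the central carbon of the ketene, doubly bonded to C8 on one side and to its oxygen on the other. C4-C9 rises to a double bond. C8-C4 drops to a single bond. The chain in the product therefore carries two separate carbon-carbon double bonds, with C8-C4 as the link between them.

What do the reacting atoms carry? C8 bears a methoxy group, and C4 bears a second one. Both groups stay in place through the step, so the methoxy group on C8 ends on the ketene carbon next to C7, and the one on C4 ends on the alkene carbon next to C9. C9 bears one hydrogen and a furan ring, joined through the ring carbon next to the furan oxygen. Both stay on C9, which ends as the alkene carbon at the open end of the chain. C7 carries its oxygen and nothing else.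

How far a bond has come means the share that it has made of its change in Wiberg bond order between the path's two ends; energies are electronic, at B3LYP-D3(BJ)/def2-SVP, in the gas phase, counted from the minimum at the reactant end of the path. This step's barrier is 20.3 kcal/mol and its reaction energy +10.8 kcal/mol. The saddle point in numbers: C7-C9 2.22 Å (bond order 0.33).

At the saddle point the breaking bond has come 65% of its way; its class, 632 steps computed alike, has a median of 59%, with eight of ten from 56% to 63%: this step lies over the upper end of that span. These steps split at their median reaction energy, -1.5 kcal/mol: the half with the lower reaction energies has its saddle points at a median of 58%, the other half at 60%: in this class the bonds have come less far at the saddle points of the steps with the lower reaction energies; this step is of the half with the higher reaction energies. Three classes, computed alike and ordered by their median reaction energies, each with that median and, behind it, the median of how far the bonds have come at its saddle points: 45 steps of the kind an addition of a singlet carbene to an alkyne (a cyclopropene forms): -66.8 kcal/mol, 26%; 43 steps of the kind a retro-Diels-Alder loss of an alkene from a bicyclooctadiene to an arene: -10.3 kcal/mol, 50%; this step's own class, 632 steps: -1.5 kcal/mol, 59%. In this step's class the bonds have come within 4 points of the class's median in eight of ten or more of the steps: so much to allow for on a next step of the class; less far the lower that next step's reaction energy.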